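Which groups sit on or next to the reacting atoms in `CCOC(=O)[C:2](/[CH:7]=[N:9]/C)=[N+:3]=[N-:5]>>CCOC(=O)[c:2]1[cH:7][n:9](C)[n:5][n:3]1`? In the open-chain reactant `CCOC(=O)[C:2](/[CH:7]=[N:9]/C)=[N+:3]=[N-:5]`, C2 carries the ethyl ester group and the diazo unit, whose inner nitrogen N3 bears the formal plus charge and whose terminal nitrogen N5 bears the formal minus charge. C2 is also joined to C7, a carbon with one hydrogen, and C7 is double-bonded to N9, which carries a methyl group.

As drawn, from left to right, this step is a ring closure of an alpha-diazoimine to a 1,2,3-triazole.

What stands on the product side? The product `CCOC(=O)[c:2]1[cH:7][n:9](C)[n:5][n:3]1` is a neutral five-membered ring made up of C2, C7, N9, N5 and N3, and the formal charges of N3 and N5 are gone.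

Which bonds are new, and which are gone? N9-N5 forms: it is the one new bond, and it joins the two ends of the chain N5, N3, C2, C7, N9. No bond between two atoms is gone.

What happens to the bonds along the chain? With the ring written in alternating single and double bonds, C7-C2 rises to a double bond, and N9-C7 and C2-N3 each drop to a single bond. N9 then has three neighbours: C7, N5 and the methyl carbon.

By reaction energy is meant the difference between the reactant and the product, each at its lowest located minimum; both levels are run on one set of geometries, from B3LYP-D3(BJ)/def2-SVP; the comparison is of electronic energies in the gas phase. This step's reaction energy is -19.3 kcal/mol at M06-2X/def2-TZVP and -21.6 kcal/mol at ωB97M-V/def2-TZVP: a shift of -2.3 kcal/mol. Within the class, over 92 counted steps, the shift has its median at -2.4 kcal/mol; -2.9 kcal/mol to -1.8 kcal/mol holds eight of ten; this step, one of those counted, lies inside that span. For a further step of this class, the reaction energy at ωB97M-V/def2-TZVP is estimated as the one at M06-2X/def2-TZVP less 2.4 kcal/mol, give or take 0.6 kcal/mol, that span's farthest reach from its median; that margin is on the change of level alone. For this step the rule yields -19.3 kcal/mol less 2.4 kcal/mol, that is -21.7 kcal/mol; at ωB97M-V/def2-TZVP the calculation gives -21.6 kcal/mol; the two values lie 0.1 kcal/mol apart, inside the margin.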